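Look at the bonds to be made and broken in `C/[C:8]([CH3:6])=[O+:1]/[O-:9]>>C[C:8](=[CH2:6])[O:1][OH:9]`: H6-O9 forms and H6-C6 breaks. The step drawn here, read from left to right, is a 1,4-shift of a hydrogen from the syn alkyl group of a carbonyl oxide to its end oxygen. What is the reactant? It is a carbonyl oxide whose C8 carries two methyl groups: C6 is the carbon of one, and the other has no label. C8 is double-bonded to O1, which bears a formal positive charge, and O1 is bonded to the end oxygen O9, which bears a formal negative charge. C6 carries three hydrogens, H6 among them, and O9 carries none. Which other bonds change? C6-C8 rises to a double bond and C8-O1 drops to a single bond. What is new in the product? It is a neutral hydroperoxide: C6 is a methylene end with two hydrogens, the former H6 stands on O9, and neither oxygen bears a formal charge. In this class one molecule passes through the saddle point; its barriers here are measured from the reactant at its lowest located minimum, at B3LYP-D3(BJ)/def2-SVP, on that level's own geometries and harmonic frequencies, the gas ideal at 1 atm, 298.15 K. A Gibbs free energy of activation adds to the electronic barrier the changes in zero-point energy, thermal enthalpy and, times minus the temperature, entropy. This step's barrier is 16.2 kcal/mol in electronic energy and 14.1 kcal/mol in free energy: a correction of -2.1 kcal/mol. Over 52 counted steps of the class: a median correction of -2.5 kcal/mol, -3.5 kcal/mol to -2.1 kcal/mol for four in five; this step's correction lies at the upper end of that range. A margin of 1.0 kcal/mol around the electronic barrier less 2.5 kcal/mol took in at least four in five of these steps: keep it for a further step. Here: 13.7 kcal/mol with the median correction, 14.1 kcal/mol by the calculation: 0.4 kcal/mol apart, inside the margin.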